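Let us start with what is on the board. In `CC(C)[N:6]=[N+:8]=[N-:7]` we have three nitrogens in a row: N6 carries the isopropyl group, N8 is the central atom, and N7 is the bare terminal atom. In `C[C:2](C)=[CH2:1]` we have two alkene carbons: C1 is a methylene end with two hydrogens, and C2 carries two methyl groups. So each molecule has one end that bears substituents and one end that bears none.

The azide offers its outer nitrogens N6 and N7, the alkene offers C1 and C2, so there are two ways of joining them. Each way closes a ring of five atoms. On the substituted carbon at terminal nitrogen path, N6-C1 forms and N7-C2 forms: `CC(C)[N:6]=[N+:8]=[N-:7].C[C:2](C)=[CH2:1]>>CC(C)[N:6]1[N:8]=[N:7][C:2](C)(C)[CH2:1]1`. Its product is `CC(C)[N:6]1[CH2:1][C:2](C)(C)[N:7]=[N:8]1`, where the carbon with the two methyl groups is bonded to the bare terminal nitrogen. On the substituted carbon at substituted nitrogen path, N6-C2 forms and N7-C1 forms: `CC(C)[N:6]=[N+:8]=[N-:7].C[C:2](C)=[CH2:1]>>CC(C)[N:6]1[N:8]=[N:7][CH2:1][C:2]1(C)C`. Its product is `CC(C)[N:6]1[N:8]=[N:7][CH2:1][C:2]1(C)C`, where the carbon with the two methyl groups is bonded directly to the nitrogen with the isopropyl group. On each path C1-C2 drops to a single bond, and N6-N8 drops to a single bond.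

What should we expect from the drawings alone? The forecaster reasoned that the alkene would donate into the azide. The forecaster thought that N7 would be the electrophilic site of the azide. It judged that C1 would pair more attractively with N7. The forecaster reasoned that positive charge developing at C2 would be stabilised by the two methyl groups. The forecaster thought that C2 closing onto the nitrogen with the isopropyl group would carry a penalty. It reasoned that the bond from C2 would form late and that this penalty would be only partly felt. The forecaster expected that the substituted carbon at substituted nitrogen path would have the lower barrier.

Unless something else is named, an energy here is an electronic energy at ωB97M-V/def2-TZVP on geometries from B3LYP-D3(BJ)/def2-SVP in the gas phase, and a barrier is counted from the separated molecules. The blind forecast that the substituted carbon at substituted nitrogen path would have the lower barrier does not hold: the barrier in electronic energy above the separated molecules at ωB97M-V/def2-TZVP//B3LYP-D3(BJ)/def2-SVP in the gas phase on the substituted carbon at terminal nitrogen path, 21.9 kcal/mol, and that on the substituted carbon at substituted nitrogen path, 21.2 kcal/mol, are about the same.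

Now we walk each path up to its saddle point and look at the new bonds. We need a yardstick for them: bond orders are Wiberg bond orders in the IAO basis, at B3LYP-D3(BJ)/def2-SVP. We take the substituted carbon at terminal nitrogen path to begin with. N6-C1 has covered 34% of the way to its product bond order at the transition state of the substituted carbon at terminal nitrogen path, and N7-C2 has covered 35% of the way to its product bond order. Now we ask the same question of the substituted carbon at substituted nitrogen path. N6-C2 has covered 30% of the way to its product bond order at the transition state of the substituted carbon at substituted nitrogen path, and N7-C1 has covered 38% of the way to its product bond order.

Let us write the two barriers next to each other on the board and look at the gap between them. The barrier in electronic energy above the separated molecules at ωB97M-V/def2-TZVP//B3LYP-D3(BJ)/def2-SVP in the gas phase of the substituted carbon at substituted nitrogen path and that of the substituted carbon at terminal nitrogen path lie 0.7 kcal/mol apart, which counts as about the same. The substituted carbon at substituted nitrogen path and the substituted carbon at terminal nitrogen path lie too close to name a winner.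

What can we say of the two transition states as structures? Taking the pair of new bonds on each path as one quantity, the mean share of their change in bond order that the two forming bonds have made at the transition state of the substituted carbon at terminal nitrogen path, 34%, and that at the transition state of the substituted carbon at substituted nitrogen path, 34%, are about the same. How evenly do the two new bonds develop on each path? The synchronicity at the transition state of the substituted carbon at terminal nitrogen path, 0.99, is larger than that at the transition state of the substituted carbon at substituted nitrogen path, 0.88. And where do the saddle points stand along the way from the separated molecules to the rings? The transition state is early in both paths.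

Now we turn to the far end of each path, the two rings we drew at the start. The reaction energy in electronic energy between the separate, relaxed molecules of the two sides at ωB97M-V/def2-TZVP//B3LYP-D3(BJ)/def2-SVP in the gas phase on the substituted carbon at substituted nitrogen path, -29.0 kcal/mol, is higher than that on the substituted carbon at terminal nitrogen path, -31.1 kcal/mol.

One more pair of barriers belongs on the board. The barrier in electronic energy above the separated molecules at B3LYP-D3(BJ)/def2-SVP in the gas phase on the substituted carbon at terminal nitrogen path, 15.7 kcal/mol, is higher than that on the substituted carbon at substituted nitrogen path, 14.6 kcal/mol.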